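`[Pd+:4](<-[P:2](c1ccccc1)(c1ccccc1)c1ccccc1)(<-[OH:1][B-:5](O)([c:6]1ccc(cc1)F)O)[c:3]1ncoc1-c1c2ccccc2n(C[C@H]2OC2)c1`

Two aryl groups meet in this step, and they start on different atoms. The fluorophenyl ring hangs from boron through C6, with fluorine at the far end of the ring, opposite C6. The other aryl group is an oxazole ring, held on palladium through C3. The ring carbon next to C3 carries an indole, and the indole nitrogen bears a methylene arm ending in an epoxide. Here is the step, with the start on the left of the arrow and the end on the right: `[Pd+:4](<-[P:2](c1ccccc1)(c1ccccc1)c1ccccc1)(<-[OH:1][B-:5](O)([c:6]1ccc(cc1)F)O)[c:3]1ncoc1-c1c2ccccc2n(C[C@H]2OC2)c1>>[Pd:4](<-[P:2](c1ccccc1)(c1ccccc1)c1ccccc1)([c:3]1c(ocn1)-c1c2c(cccc2)n(C[C@H]2OC2)c1)([c:6]1ccc(cc1)F)<-[OH:1][B:5](O)O`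

The change drawn is a transmetalation from boron to palladium. Look at boron first. B5 carries C6 and three oxygens, and it bears a negative charge, while palladium bears a positive one. One of those oxygens, O1, is a hydroxyl that gives its electrons to Pd4, and this link ties boron to the metal. Which group moves, then? C6 leaves B5 for Pd4. Behind both geometries and energies stands the neural network potential OrbMol v2.

What else sits on Pd4? P2 belongs to triphenylphosphine. Its three phenyl rings stay untouched from start to end, and O1 stays on the metal too, now as part of a neutral boron group with three oxygens.

The drawing leaves some questions open. Where is C6 before anything happens? C6 already touches Pd4 at the start, though the drawing shows no bond between the two. How far does it travel to reach the metal? At the top of the barrier Pd4-C6 measures 2.16 Å; it is 2.34 Å in the starting form and 2.04 Å in the final form. What becomes of its old link? C6-B5 moves from 1.65 Å in the starting form to 2.01 Å at the top of the barrier. What does boron do as C6 departs? The sum of the three oxygen-boron-oxygen angles at B5 moves from 329° through 342° at the top of the barrier to 360°. How do the groups stand around the metal? At the top of the barrier the four atoms on Pd4 pair off, C6 across from P2 and O1 across from C3. The angle P2-Pd4-C6 is 177° at the top of the barrier and 175° in the final form. The angle C3-Pd4-C6 is 104° in the starting form, 90° at the top of the barrier and 84° in the final form. And the phosphorus link? Pd4-P2 is 2.25 Å in the starting form, 2.29 Å at the top of the barrier and 2.37 Å in the final form.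

Now turn to the energies. Counting starts at the starting form, with gas-phase electronic energy, unless said otherwise. What does the climb cost? The step has to pass a 12.1 kcal/mol barrier in electronic energy, and a free energy barrier of 11.4 kcal/mol at 298 K (low modes treated after Grimme) stands in its way as well. The path began from a single starting conformer. And how do the two ends compare? End minus start is -0.5 kcal/mol in electronic energy, too little to call one the lower. The free energy of the step at 298 K comes to -1.4 kcal/mol. The potential was fitted to ωB97M-V in def2-TZVPD. The indole and the epoxide ride along on the oxazole, unchanged from the first drawing to the last. This is a single step of the cycle, from a complex taken as already formed.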